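Which number is the barrier of this step, when I keep meeting several for one and the same saddle point?

Begin with the structures, and here is the whole step as drawn: `FC(F)(F)[C:6]([CH:9]=[CH2:4])=[CH2:7].O=C1C=C(F)C(=O)[CH:3]=[CH:8]1>>O=C1C=C(F)C(=O)[C@@H:3]2[CH2:7][C:6](C(F)(F)F)=[CH:9][CH2:4][C@H:8]12`. In the open-chain molecule the trifluoromethyl group sits on C6. C6 also carries the methylene end C7 and is bonded to C9, which in turn carries the methylene end C4. In the ring molecule, C3 and C8 each hold one hydrogen, and each is bonded to a carbonyl carbon. The fluorine stands on the ring's other carbon-carbon double bond, on the carbon bonded to the carbonyl carbon that C3 holds.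

The step drawn here, read from left to right, is a Diels-Alder reaction.

Reading across the arrow, C4-C8 forms and C7-C3 forms. C4-C9 drops to a single bond, C6-C7 drops to a single bond, C8-C3 drops to a single bond, and C9-C6 rises to a double bond. The product holds a new six-membered ring, and the saddle point on the way there has the exo shape.

Now your question falls into parts. How high is that saddle point? From which starting point is the height counted? And what happens to the height when the structures stay put and the level changes?

The setting, unless another is named: electronic energy, ωB97M-V/def2-TZVP//B3LYP-D3(BJ)/def2-SVP, the gas phase; a barrier is measured from the separated molecules. In that setting the step has a barrier in electronic energy above the separated molecules at ωB97M-V/def2-TZVP//B3LYP-D3(BJ)/def2-SVP in the gas phase that comes to 15.0 kcal/mol.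

The two partners also form a complex, a minimum at the reactant end of the path, and that gives a second place to start the count. From there the step has a barrier in electronic energy above the complex of the two partners at ωB97M-V/def2-TZVP//B3LYP-D3(BJ)/def2-SVP in the gas phase that comes to 20.0 kcal/mol. How far apart do the two zeros lie at the level of the geometries? Counted from the complex of the two partners the barrier in electronic energy at B3LYP-D3(BJ)/def2-SVP in the gas phase is 7.3 kcal/mol higher than counted from the separated molecules. One caution: in a basis of this size each partner borrows the other's basis functions once the two are close, which lowers the complex and the transition state by a few kcal/mol against the separated molecules (basis-set superposition).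

Next, keep the geometries and change only the level used for the energy. One set of structures, the saddle point and the minima on both sides as optimised at B3LYP-D3(BJ)/def2-SVP, gives a barrier in electronic energy above the separated molecules in the gas phase of 8.2 kcal/mol at B3LYP-D3(BJ)/def2-SVP, 18.5 kcal/mol at B3LYP/6-31G(d), 11.4 kcal/mol at M06-2X/6-31G(d), 6.4 kcal/mol at PBE0-D3(BJ)/def2-SVP and 15.0 kcal/mol at ωB97M-V/def2-TZVP.

Each of these can be set beside the level that produced the geometries. First, going from B3LYP-D3(BJ)/def2-SVP to B3LYP/6-31G(d)//B3LYP-D3(BJ)/def2-SVP, in electronic energy in the gas phase, raises the barrier, counted from the separated molecules, by 10.3 kcal/mol. Second, going from B3LYP-D3(BJ)/def2-SVP to M06-2X/6-31G(d)//B3LYP-D3(BJ)/def2-SVP, in electronic energy in the gas phase, raises the barrier, counted from the separated molecules, by 3.2 kcal/mol. Third, going from B3LYP-D3(BJ)/def2-SVP to PBE0-D3(BJ)/def2-SVP//B3LYP-D3(BJ)/def2-SVP, in electronic energy in the gas phase, lowers the barrier, counted from the separated molecules, by 1.8 kcal/mol.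

That leaves the far end of the path, where the new ring stands closed. The step has a reaction energy in electronic energy between the minima at the two ends of the path at B3LYP-D3(BJ)/def2-SVP in the gas phase that comes to -39.2 kcal/mol. It also has a reaction energy in electronic energy between the minima at the two ends of the path at ωB97M-V/def2-TZVP//B3LYP-D3(BJ)/def2-SVP in the gas phase that comes to -42.6 kcal/mol.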